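`C[C@@H:3]1[CH2:5][O:9][C:6]1=O>>C[CH:3]=[C:6]=O.[CH2:5]=[O:9]`

`O=[C:6]1[O:9][CH2:5][C@H:3]1c1ccccn1>>O=[C:6]=[CH:3]c1ccccn1.[O:9]=[CH2:5]`

As drawn, from left to right, either reaction is a [2+2] cycloreversion of a beta-lactone to a ketene and a carbonyl compound.

Both reactions start from the same four-membered ring, a beta-lactone built from C3, C5, O9 and C6. C6 is the carbonyl carbon of the ester and O9 is the ring oxygen. C3 is joined to C5 and C6, and O9 is joined to C5 and C6. C5 is a methylene carbon with two hydrogens in both molecules. In both reactions two ring bonds break, C3-C5 and O9-C6, and the ring opens into two molecules. C3-C6 rises to a double bond in the ketene, where C6 still holds its carbonyl oxygen. C5-O9 rises to a double bond in formaldehyde.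

The one change is the group on C3, which also holds one hydrogen. The methyl member has a methyl group there. The 2-pyridyl member has a 2-pyridyl ring there, attached through the ring carbon next to the ring nitrogen. In each member the group sits directly on a reacting atom, the one that loses its bond to C5. Each ketene keeps its group on C3, and both members give formaldehyde.

The numbers compared are electronic energies in the gas phase; for either member a barrier is the height above the reactant at its lowest located minimum; the geometries come from B3LYP-D3(BJ)/def2-SVP for both levels; no lower barrier is named where the two lie within 1.0 kcal/mol.

At M06-2X/def2-TZVP, the methyl member has a barrier of 60.5 kcal/mol and the 2-pyridyl member one of 57.6 kcal/mol; the gap is 2.9 kcal/mol, and the lower barrier is the 2-pyridyl member's.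

At ωB97M-V/def2-TZVP the calculation gives 60.7 kcal/mol for the methyl member and 59.0 kcal/mol for the 2-pyridyl member; between the two lies a gap of 1.7 kcal/mol, the 2-pyridyl member being the lower.

Between M06-2X/def2-TZVP and ωB97M-V/def2-TZVP the two barriers move by +0.2 kcal/mol (the methyl member) and +1.4 kcal/mol (the 2-pyridyl member); the 2-pyridyl member's barrier less the methyl member's makes a gap of -2.9 kcal/mol before the change and of -1.7 kcal/mol after, a move of 1.2 kcal/mol.

Among 88 counted pairs that 98 reactions of the class form, the same change of level moves a barrier by 0.7 kcal/mol in the median and a pair's gap by 0.4 kcal/mol, sizes without sign; eight of ten gaps move by 0.9 kcal/mol or less; of the 67 pairs whose gap is called at M06-2X/def2-TZVP, the order at ωB97M-V/def2-TZVP is the same in 57, the reverse in none and too close to call in 10; this pair is one of those counted.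

When a further pair of the class is taken up, the estimate of the gap at ωB97M-V/def2-TZVP is the gap at M06-2X/def2-TZVP, to within 0.9 kcal/mol in eight cases of ten; a barrier by itself moves by 0.7 kcal/mol in the median, more than a gap (0.4 kcal/mol) but less than twice as far; none of these numbers says how accurate either level is.

This pair's gap moves by 1.2 kcal/mol, beyond the allowance of 0.9 kcal/mol; the pair's order holds: the 2-pyridyl member has the lower barrier at M06-2X/def2-TZVP and at ωB97M-V/def2-TZVP.

How often such an estimate holds was counted on some computed cases of the class; for further cases it may hold less often.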